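`C[CH:6]=[N+:4]=[N-:2].CO[C:3]#[C:1]C`

What does replacing the methoxy group on C3 by a trifluoromethyl group do to the barrier of the cycloaddition of the diazoalkane `CC=[N+]=[N-]` to a disubstituted alkyne, and what differs at the transition state?

As drawn, the methoxy member is `C[CH:6]=[N+:4]=[N-:2].CO[C:3]#[C:1]C>>CO[C:3]1=[C:1](C)[N:2]=[N:4][C@H:6]1C` and the trifluoromethyl member is `C[CH:6]=[N+:4]=[N-:2].C[C:1]#[C:3]C(F)(F)F>>C[C@@H:6]1[N:4]=[N:2][C:1](C)=[C:3]1C(F)(F)F`. In both, C6 of the diazoalkane carries a methyl group and one hydrogen, and C1 of the alkyne carries a methyl group. The group that varies stands directly on C3, an alkyne carbon on which a new bond forms: the methoxy member has an oxygen there, the trifluoromethyl member a carbon bearing three fluorines. Two bonds form, C6-C3 and N2-C1, so a five-membered ring closes, and the triple bond C3-C1 is drawn as a double bond in the product, the double bond C6-N4 as a single bond.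

From the structures alone, the forecaster reasoned that C6 would act as the nucleophilic end of the diazoalkane. The barrier should then depend on the electron demand of the alkyne. The trifluoromethyl group would pull density out of the triple bond and lower the alkyne's empty orbital. The methoxy lone pair would do the opposite, and the forecaster took it, probably mistakenly, to enrich C3, the carbon that C6 must attach to, whereas such a lone pair mainly enriches the far carbon, C1. The forecaster expected the trifluoromethyl member to have the lower barrier, and it guessed a figure for the gap between the two.

The setting, unless another is named: electronic energy, ωB97M-V/def2-TZVP//B3LYP-D3(BJ)/def2-SVP, the gas phase, with a barrier measured from the separated molecules. On the direction of the effect, the blind forecast that the trifluoromethyl member would have the lower barrier holds: the barrier in electronic energy above the separated molecules at ωB97M-V/def2-TZVP//B3LYP-D3(BJ)/def2-SVP in the gas phase for the trifluoromethyl member, 9.7 kcal/mol, is lower than that for the methoxy member, 13.6 kcal/mol. The blind forecast of 6.0 kcal/mol for the gap by which the trifluoromethyl member would lie below the other, both barriers taken in electronic energy above the separated molecules at ωB97M-V/def2-TZVP//B3LYP-D3(BJ)/def2-SVP in the gas phase, came out 2.1 kcal/mol too large. The barrier in electronic energy above the separated molecules at ωB97M-V/def2-TZVP//B3LYP-D3(BJ)/def2-SVP in the gas phase of the methoxy member lies 3.9 kcal/mol above that of the trifluoromethyl member. The level of the geometries has its own pair of barriers, and there the barrier in electronic energy above the separated molecules at B3LYP-D3(BJ)/def2-SVP in the gas phase for the methoxy member, 10.7 kcal/mol, is higher than that for the trifluoromethyl member, 6.1 kcal/mol.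

Now the two transition states. By bond order is meant the Wiberg bond order in the IAO basis, by charge the IAO charge, at B3LYP-D3(BJ)/def2-SVP. As for the position on the path, the transition state is early in both members. The group stands on C3. The next atom to ask about is C3 itself. The charge on C3 at the transition state of the trifluoromethyl member, -0.18 e, is more negative than that at the transition state of the methoxy member, 0.08 e. At the other alkyne carbon, the charge on C1 at the transition state of the trifluoromethyl member, 0.00 e, is more positive than that at the transition state of the methoxy member, -0.16 e. The two forming bonds come next, C6-C3 and N2-C1, and the way they share the change. The synchronicity at the transition state of the trifluoromethyl member, 0.88, is larger than that at the transition state of the methoxy member, 0.78. For the progress of these bonds and for the two attaching atoms of the diazoalkane, the two members are about the same in the mean share of their change in bond order that the two forming bonds have made, the charge on C6 and the charge on N2, all at the transition state. At the end of the step, the reaction energy in electronic energy between the separate, relaxed molecules of the two sides at ωB97M-V/def2-TZVP//B3LYP-D3(BJ)/def2-SVP in the gas phase for the trifluoromethyl member, -62.4 kcal/mol, is higher than that for the methoxy member, -66.3 kcal/mol.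

Does the charge on C1 at the transition state go along with the barrier in this pair?

In this pair the lower barrier in electronic energy above the separated molecules at ωB97M-V/def2-TZVP//B3LYP-D3(BJ)/def2-SVP in the gas phase goes with the less negative charge on C1 at the transition state.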